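Here is the problem as it is set. We have the step `C#[C:8][C@@H:5](O)[C:4](C)=[C:9]=O>>C#[C:8][C:9](=O)/[C:4](C)=[CH:5]\O`, one molecule on each side. For the convention, what follows is electronic energy at B3LYP-D3/TZVP in the gas phase wherever nothing else is named, with each barrier counted from the reactant as the data set optimised it on its own. The energies are the RGD1 data set's own, at B3LYP-D3/TZVP; the set assigned the saddle point to this reaction with a trained classifier and reports no path followed from it at a DFT level; bond orders and charges are ours, at B3LYP-D3(BJ)/def2-SVP on the data set's geometries. The data set lists this step in the opposite direction: the side told here as the reactant is the one that it lists as the product, and the barrier told here is counted from the data set's own energies of the saddle point and of that side. We want to know how high the barrier is, and where the saddle point lies between the two sides.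

Let us read the structures. In the reactant, C5 carries a hydroxy group, a hydrogen and the ethynyl group, which is attached through C8. C5 is bonded to C4, which carries a methyl group and is doubly bonded to the ketene carbon C9. In the product, C8 is bonded to C9, which is now a ketone carbon, and C5 keeps its hydroxy group and its hydrogen. So two bonds change hands: C5-C8 breaks and C9-C8 forms. Beside them, C9-C4 drops to a single bond and C4-C5 rises to a double bond. No hydrogen changes its place. The reacting atoms C8, C5, C4 and C9 make a ring of four atoms at the transition state.

What would one say about the height without a computer? The forecaster reasoned that a shift of a saturated group over three carbons would be very costly. It reasoned that an ethynyl group could bridge through its pi system. The forecaster pictured the hydroxy group on C5 as supporting positive charge on the three-carbon unit, and it pictured the ketene oxygen as taking up negative charge. The forecaster concluded that this polarisation should bring the cost down, while a whole carbon-carbon bond would have to be given up all the same.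

For this case the calculation gives a barrier in electronic energy at B3LYP-D3/TZVP in the gas phase (above the reactant as the data set optimised it on its own) that comes to 43.4 kcal/mol. On the height of the climb: the blind forecast of 32.0 kcal/mol for the barrier in electronic energy at B3LYP-D3/TZVP in the gas phase (above the reactant as the data set optimised it on its own) lies 11.4 kcal/mol under the calculated value. Between the two sides the calculation gives a reaction energy of -9.1 kcal/mol in electronic energy at B3LYP-D3/TZVP in the gas phase (between the molecules of the two sides, each as the data set optimised it on its own). For the way back it gives a reverse barrier in electronic energy at B3LYP-D3/TZVP in the gas phase (above the product as the data set optimised it on its own) that comes to 52.5 kcal/mol.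

Now the geometry of the four-membered arrangement. The forecaster thought that charge separation would make the two partial bonds long and close to equal. It expected the breaking bond to be the slightly shorter of the two.

The calculated saddle point shows C5-C8 at 1.83 Å and C9-C8 at 1.67 Å at the transition state. The guess that the breaking bond would be the shorter of the two did not hold. On the breaking bond: the forecast of 2.15 Å for C5-C8 is 0.32 Å longer than the calculated value. On the forming bond: the forecast of 2.22 Å for C9-C8 is 0.55 Å longer than the calculated value.

How far has each bond changed at that one picture? A word on terms: by bond order is meant the Wiberg bond order in the IAO basis, by charge the IAO charge, at B3LYP-D3(BJ)/def2-SVP on the data set's geometries. The calculation gives a bond order of 0.54 for C5-C8 at the transition state and a bond order of 0.68 for C9-C8. Expressed as shares, C5-C8 has made 48% of its change in bond order, and C9-C8 has made 65% of its change in bond order. For the pair, the two forming and breaking bonds have made 57% of their change in bond order on average. The two bonds of the carbon backbone show a bond order of 1.38 for C9-C4 and a bond order of 1.11 for C4-C5.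

What about the charges that the ion-pair idea turns on? The calculation finds C8 with a charge of -0.12 e, C9 with a charge of 0.34 e and C5 with a charge of 0.19 e.

In short: a barrier of 43.4 kcal/mol in electronic energy at B3LYP-D3/TZVP in the gas phase (above the reactant as the data set optimised it on its own); a central transition state.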